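`[H]/[N:1]=[C:6]([CH:4]=O)/[CH:9]=[CH:3]\N`

C4-C3 is the bond to be made and C6-C4 the bond to be broken in `[H]/[N:1]=[C:6]([CH:4]=O)/[CH:9]=[CH:3]\N>>N[CH:3]([CH:4]=O)[CH:9]=[C:6]=[NH:1]`. What is called its class here: steps of two public data sets, computed anew, whose bonds form, break and change in order between the same elements and in the same pattern as this one's. The reactant is an unbranched chain of four carbons. C4 at one end is a formyl carbon, with its doubly bonded oxygen and one hydrogen. C6, next along the chain, carries the imine nitrogen N1 through a double bond, and N1 bears one hydrogen. C9 bears one hydrogen and is doubly bonded to C3, and C3 at the other end of the chain bears one hydrogen and an amino group. The molecule holds an imine, an aldehyde and an enamine, with the formyl carbon C4 and the alkene carbon C9 as the two carbon neighbours of the imine carbon C6. The formyl group is the unit that changes its place: it leaves C6 and arrives on C3, two bonds away along the chain, and its own oxygen and hydrogen stay on C4 as drawn. C6-C4 breaks, C4-C3 forms, C9-C3 drops to a single bond and C6-C9 rises to a double bond. C6-N1 is drawn double on both sides. No hydrogen changes its atom in this step. At the saddle point four of the five labelled atoms form a ring, and C6-N1 lies outside it. The product is a ketenimine: C6 now stands between C9 and N1 with a double bond to each, and C3 is a saturated carbon bearing the amino group, the formyl group, one hydrogen and C9. Electronic energies in the gas phase, barriers from the minimum at the reactant end of the path; both levels on geometries from B3LYP-D3(BJ)/def2-SVP. The barrier of this step: 76.8 kcal/mol at B3LYP/def2-SVP; 76.6 kcal/mol at B3LYP-D3(BJ)/def2-SVP; the move, -0.2 kcal/mol. Its class, 808 steps computed alike, has a median of -0.4 kcal/mol for that change, with eight of ten from -1.4 kcal/mol to +0.4 kcal/mol: this step lies inside that span. Between B3LYP/def2-SVP and B3LYP-D3(BJ)/def2-SVP the class's median move is small, -0.4 kcal/mol: on a next step of this class computed alike it is the allowance that counts: 1.0 kcal/mol around the barrier at B3LYP/def2-SVP with the median added, as in eight of ten or more of these steps. For this step the sum is 76.4 kcal/mol and the barrier at B3LYP-D3(BJ)/def2-SVP 76.6 kcal/mol: 0.2 kcal/mol apart, within the allowance; without the median added the miss is 0.2 kcal/mol; this step is one of the 808 steps counted.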